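The reaction as drawn, `C[C:1](Cl)=[C:2]=O.CC(C(C)C)=[C:6]=[O:8]>>C/C(C(C)C)=[C:6]1\[C@@:1](C)(Cl)[C:2](=O)[O:8]1`, places a chlorine atom and a methyl group on C1 of one ketene, and a methyl group and an isopropyl group on the unlabelled carbon bonded to C6 of the other ketene. The step drawn here, read from left to right, is a [2+2] cycloaddition of two ketenes to a 4-alkylidene beta-lactone (the diketene type). The left side holds two separate molecules, the chlorine-bearing ketene `C[C:1](Cl)=[C:2]=O` and the isopropyl-bearing ketene `CC(=[C:6]=[O:8])C(C)C`, each with two consecutive double bonds along its chain. The right side holds one molecule, `C/C(=[C:6]1/[O:8][C:2](=O)[C@:1]1(C)Cl)C(C)C`, with a four-membered ring. Each ketene gives the ring an adjacent pair of atoms: C1 and C2 from the chlorine-bearing ketene, C6 and O8 from the isopropyl-bearing ketene. Two bonds are new, and each joins one ketene to the other. C1-C6 forms between the substituted carbon of the chlorine-bearing ketene and the central carbon of its partner. C2-O8 forms between the central carbon of the chlorine-bearing ketene and the oxygen of its partner. C1-C2, a double bond on the left, drops to a single bond. C6-O8, also a double bond on the left, drops to a single bond. In the product, C1 is a stereocentre, drawn with one defined configuration. C2 is the carbonyl carbon of the lactone, and O8 is its ring oxygen. C6 carries the alkylidene double bond outside the ring, drawn with one defined geometry. Both reaction energies are taken between the separate, relaxed molecules of the two sides, the reactant side's energy being taken off the product side's; energies, geometries and harmonic frequencies alike come from B3LYP-D3(BJ)/def2-SVP, gas phase; the class is one in which two molecules become one. The correction of this step is +3.5 kcal/mol: its reaction energy is -38.2 kcal/mol in electronic energy and -34.7 kcal/mol with zero-point energy. The correction is a change in zero-point energy, the energy that every vibration keeps even at absolute zero: one molecule made from two has more vibrations than the two had together. Leaving the class aside and counting all 22,029 computed steps in which two molecules become one, none larger than 28 non-hydrogen atoms, the middle one of the corrections is +4.5 kcal/mol; four in five stay between +3.4 kcal/mol and +5.6 kcal/mol; for a similar step of a class not counted here: add 4.5 kcal/mol to its electronic reaction energy; margin 1.1 kcal/mol. That count is mostly of cycloadditions, though, and a whole class of any kind can lie outside its margin. The 134 steps counted for this class have their median correction at +4.1 kcal/mol, and four in five of the corrections lie between +3.8 kcal/mol and +4.7 kcal/mol; this step lies under that range. The finer rule puts the reaction energy with zero-point energy of a further step of the class at its electronic reaction energy plus 4.1 kcal/mol, margin 0.6 kcal/mol, that range's farthest reach from its median; the two margins come from how far the corrections scatter; the error of the level itself is in neither. The coarser rule, worked on this step, gives -33.7 kcal/mol where the calculation has -34.7 kcal/mol: 1.0 kcal/mol apart, inside the coarser rule's margin of 1.1 kcal/mol. With the class known, -38.2 kcal/mol plus 4.1 kcal/mol comes to -34.1 kcal/mol, which leaves 0.6 kcal/mol to the computed -34.7 kcal/mol, inside the class's margin of 0.6 kcal/mol; of the two the class's rule lands nearer; since the class's margin is the longer side of the class's range, a step beyond the end nearer the median can still lie inside that margin.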